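Let's start with the drawing: `CC(C)[C:9]([C:5](C)=[C:7](C)[CH3:1])=[O:8]>>CC(C)/[C:9](=[C:5](\C)[C:7](C)=[CH2:1])[OH:8]`. What sits around the reacting atoms? C9 carries the carbonyl oxygen O8 and an isopropyl group. Its neighbour C5 carries a methyl group and is doubly bonded to C7. C7 carries two methyl groups, and one of them is the C1 methyl group, which holds H1.

As drawn, from left to right, this step is a [1,5] sigmatropic shift of hydrogen from a methyl group, cis to the carbonyl group, to the oxygen of an enone or enal, giving a dienol.

You can read the bond changes straight off the two sides. The H1-C1 bond breaks and the H1-O8 bond forms. C1-C7 rises to a double bond, and so does C5-C9. C7-C5 drops to a single bond, and C9-O8 does the same.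

What would you expect from the structures alone? The forecaster reasoned that the hydrogen would have to be shared between carbon and oxygen while the pi system reorganised. It thought that transfer to oxygen would be somewhat easier than an all-carbon shift. The forecaster argued that the climb would start from the stable keto form and would include the energy needed to reach the enol. It expected the isopropyl group and the methyl groups on C5 and C7 to raise the barrier. The forecaster concluded that the barrier should lie somewhat below that of an all-carbon shift.

And the energy of the product? The forecaster reasoned that turning a ketone into an enol would cost energy. The dienol would gain diene conjugation, while the enone would start with its own conjugation and a tetrasubstituted alkene. The forecaster thought that the terminal methylene at C1 would count against the product. It concluded that these effects would roughly cancel, leaving the dienol above the enone by about the cost of a simple enol.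

So how high is the barrier? First the convention: unless something else is named, an energy here is an electronic energy at ωB97M-V/def2-TZVP on geometries from B3LYP-D3(BJ)/def2-SVP in the gas phase and a barrier is counted from the reactant at its lowest located minimum. The saddle point stands at a barrier of 29.6 kcal/mol above the reactant at its lowest located minimum, in electronic energy at ωB97M-V/def2-TZVP//B3LYP-D3(BJ)/def2-SVP in the gas phase. The blind forecast of 38.0 kcal/mol for the barrier in electronic energy above the reactant at its lowest located minimum at ωB97M-V/def2-TZVP//B3LYP-D3(BJ)/def2-SVP in the gas phase proved 8.4 kcal/mol too high.

Now change the kind of energy. Zero-point energy is the vibrational energy that a molecule keeps even at absolute zero. With that term, the step has a barrier of 26.8 kcal/mol above the reactant at its lowest located minimum, in electronic energy with zero-point energy at ωB97M-V/def2-TZVP//B3LYP-D3(BJ)/def2-SVP in the gas phase. Enthalpy gives a barrier of 26.2 kcal/mol above the reactant at its lowest located minimum, in enthalpy at ωB97M-V/def2-TZVP//B3LYP-D3(BJ)/def2-SVP in the gas phase. The harmonic treatment yields a barrier of 27.6 kcal/mol above the reactant at its lowest located minimum, in free energy (harmonic, 1 atm) at ωB97M-V/def2-TZVP//B3LYP-D3(BJ)/def2-SVP in the gas phase. What about the low modes? Their treatment gives a barrier of 27.4 kcal/mol above the reactant at its lowest located minimum, in free energy (low modes after Grimme, 1 atm) at ωB97M-V/def2-TZVP//B3LYP-D3(BJ)/def2-SVP in the gas phase. And the standard state? The other choice gives a barrier of 27.6 kcal/mol above the reactant at its lowest located minimum, in free energy (harmonic, 1 M) at ωB97M-V/def2-TZVP//B3LYP-D3(BJ)/def2-SVP in the gas phase and a barrier of 27.4 kcal/mol above the reactant at its lowest located minimum, in free energy (low modes after Grimme, 1 M) at ωB97M-V/def2-TZVP//B3LYP-D3(BJ)/def2-SVP in the gas phase.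

What if you keep the geometries and change the method? One set of structures, the saddle point and the minima on both sides as optimised at B3LYP-D3(BJ)/def2-SVP, gives a barrier in electronic energy above the reactant at its lowest located minimum in the gas phase of 26.1 kcal/mol at B3LYP-D3(BJ)/def2-SVP, 29.9 kcal/mol at B3LYP/6-31G(d), 29.6 kcal/mol at M06-2X/6-311+G(d,p), 25.4 kcal/mol at PBE0-D3(BJ)/def2-TZVP and 29.6 kcal/mol at ωB97M-V/def2-TZVP. Set against the geometry's own method, from B3LYP-D3(BJ)/def2-SVP to B3LYP/6-31G(d)//B3LYP-D3(BJ)/def2-SVP the barrier, counted from the reactant at its lowest located minimum, rises by 3.8 kcal/mol; both barriers are in electronic energy in the gas phase. In the same comparison, from B3LYP-D3(BJ)/def2-SVP to M06-2X/6-311+G(d,p)//B3LYP-D3(BJ)/def2-SVP the barrier, counted from the reactant at its lowest located minimum, rises by 3.5 kcal/mol; both barriers are in electronic energy in the gas phase. The third comparison runs like this: from B3LYP-D3(BJ)/def2-SVP to PBE0-D3(BJ)/def2-TZVP//B3LYP-D3(BJ)/def2-SVP the barrier, counted from the reactant at its lowest located minimum, moves by 0.7 kcal/mol: the two values count as about the same; both barriers are in electronic energy in the gas phase.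

And a continuum around the molecule? At B3LYP-D3(BJ)/def2-SVP, in electronic energy, a conductor-like polarizable continuum model of acetonitrile in place of the gas phase raises the barrier, counted from the reactant at its lowest located minimum, by 1.3 kcal/mol. At B3LYP-D3(BJ)/def2-SVP, in electronic energy, a conductor-like polarizable continuum model of toluene in place of the gas phase moves the barrier, counted from the reactant at its lowest located minimum, by 0.7 kcal/mol: the two values count as about the same. At B3LYP-D3(BJ)/def2-SVP, in electronic energy, the SMD (solvation model based on density) continuum model of toluene in place of the gas phase moves the barrier, counted from the reactant at its lowest located minimum, by 0.5 kcal/mol: the two values count as about the same.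

Where does the step lead? The path has a reaction energy that comes to 9.9 kcal/mol between the minima at the two ends of the path, in electronic energy at ωB97M-V/def2-TZVP//B3LYP-D3(BJ)/def2-SVP in the gas phase. The geometry's own method gives a reaction energy that comes to 10.5 kcal/mol between the minima at the two ends of the path, in electronic energy at B3LYP-D3(BJ)/def2-SVP in the gas phase. The step also has a reaction energy that comes to 9.9 kcal/mol between the reactant and the product, each at its lowest located minimum, in electronic energy at ωB97M-V/def2-TZVP//B3LYP-D3(BJ)/def2-SVP in the gas phase. The blind forecast of 12.0 kcal/mol for the reaction energy in electronic energy between the reactant and the product, each at its lowest located minimum at ωB97M-V/def2-TZVP//B3LYP-D3(BJ)/def2-SVP in the gas phase proved 2.1 kcal/mol too high.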